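How high is the barrier of the step `[CH2:2]=[N+:8]=[N-:9].COc1cccc(C[C:6]#[CH:5])c1>>COc1cccc(C[C:6]2=[CH:5][N:9]=[N:8][CH2:2]2)c1`, and which numbers can be quoted for that one saddle point?

In `[CH2:2]=[N+:8]=[N-:9]`, C2 is a methylene carbon at one end of the chain. It is double-bonded to N8, which carries the formal plus charge, and N9 at the far end carries the formal minus charge. In `COc1cccc(C[C:6]#[CH:5])c1`, the triple bond C6-C5 stands at the end of the chain: C5 bears a hydrogen, while C6 bears a methylene link to a benzene ring with a methoxy group in the meta position.

Two bonds form, C2-C6 and N9-C5, and a ring of five atoms closes. C2-N8 drops to a single bond, C6-C5 drops to a double bond, and the product drawn is `COc1cccc(CC2=CN=NC2)c1`.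

The step drawn here, read from left to right, is a 1,3-dipolar cycloaddition of a diazo compound to an alkyne.

The forecaster reasoned that the saturated link on C6 would give the alkyne no conjugation with the ring. The forecaster expected no strong frontier-orbital match for such an unactivated alkyne, and that should keep the barrier from being low. The forecaster also reasoned that two pi bonds would be traded for two sigma bonds. It expected the step to run downhill, with the weak alkyne pi bond adding to the gain.

Here the level is ωB97M-V/def2-TZVP//B3LYP-D3(BJ)/def2-SVP in the gas phase, energies are told in electronic energy and a barrier is measured from the separated molecules, save where something else is named. The calculation gives a barrier of 15.6 kcal/mol above the separated molecules, in electronic energy at ωB97M-V/def2-TZVP//B3LYP-D3(BJ)/def2-SVP in the gas phase. On the height of the climb, the blind forecast of 21.0 kcal/mol for the barrier in electronic energy above the separated molecules at ωB97M-V/def2-TZVP//B3LYP-D3(BJ)/def2-SVP in the gas phase proved 5.4 kcal/mol too high.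

The level of theory comes next. With the saddle point and the minima on both sides kept as optimised at B3LYP-D3(BJ)/def2-SVP, the barrier in electronic energy above the separated molecules in the gas phase comes to 12.2 kcal/mol at B3LYP-D3(BJ)/def2-SVP, 17.1 kcal/mol at M06-2X/def2-TZVP, 11.1 kcal/mol at PBE0-D3(BJ)/def2-SVP, 15.8 kcal/mol at ωB97X-D/6-311+G(d,p) and 15.6 kcal/mol at ωB97M-V/def2-TZVP. Taken singly, set against B3LYP-D3(BJ)/def2-SVP, M06-2X/def2-TZVP//B3LYP-D3(BJ)/def2-SVP raises the barrier, counted from the separated molecules, by 4.9 kcal/mol; both barriers are in electronic energy in the gas phase. In the same way, set against B3LYP-D3(BJ)/def2-SVP, ωB97X-D/6-311+G(d,p)//B3LYP-D3(BJ)/def2-SVP raises the barrier, counted from the separated molecules, by 3.6 kcal/mol; both barriers are in electronic energy in the gas phase.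

The answer ends with where the step leads. The calculation finds a -51.9 kcal/mol reaction energy between the minima at the two ends of the path, in electronic energy at ωB97M-V/def2-TZVP//B3LYP-D3(BJ)/def2-SVP in the gas phase. The geometry's own level returns a -48.4 kcal/mol reaction energy between the minima at the two ends of the path, in electronic energy at B3LYP-D3(BJ)/def2-SVP in the gas phase. The step also has a -57.9 kcal/mol reaction energy between the separate, relaxed molecules of the two sides, in electronic energy at ωB97M-V/def2-TZVP//B3LYP-D3(BJ)/def2-SVP in the gas phase. The blind forecast of -46.0 kcal/mol for the reaction energy in electronic energy between the separate, relaxed molecules of the two sides at ωB97M-V/def2-TZVP//B3LYP-D3(BJ)/def2-SVP in the gas phase proved 11.9 kcal/mol too high.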